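As drawn, `[H]/[N:7]=[C:6]([O:2]C)/[C:4](C)=[C:8](/C)N` has C6 carrying the methoxy group through O2 and a double bond to N7, which bears one hydrogen; next door, C4 holds a methyl group and a double bond to C8, and C8 holds a methyl group and an amino group. On the other side stands `C[O:2][C:8](C)(N)[C:4](C)=[C:6]=[NH:7]`: the methoxy group is now attached to C8, beside that methyl group and amino group, C8 has four single bonds, and C4, C6 and N7 make a chain of two double bonds.

So the methoxy group moves from C6 to C8, across C4. C8-O2 forms and C6-O2 breaks: one bond made, one bond lost. C4-C8 drops to a single bond and C6-C4 rises to a double bond. C6-N7 is drawn double on both sides. At the saddle point four of the five labelled atoms form a ring, and C6-N7, a bond that changes only in its computed order, lies outside it.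

The saddle point and the minima on both sides were optimised at B3LYP-D3(BJ)/def2-SVP; each other level below is a single point on those geometries. Open questions for later me: how high is the barrier for this migration, what is the reaction energy, and how far do these numbers differ from one level to the next?

Bookkeeping: energies are given in electronic energy at B3LYP-D3(BJ)/def2-SVP in the gas phase, unless something else is named, and a barrier is counted from the minimum at the reactant end of the path.

In the calculation, the migration of the methoxy group from C6 to C8 faces a barrier in electronic energy above the minimum at the reactant end of the path at B3LYP-D3(BJ)/def2-SVP in the gas phase that comes to 55.1 kcal/mol. Between the two ends of the step stands a reaction energy in electronic energy between the minima at the two ends of the path at B3LYP-D3(BJ)/def2-SVP in the gas phase that comes to 24.0 kcal/mol.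

Next level over: B3LYP/def2-SVP, which leaves out the dispersion term. This single point yields a barrier in electronic energy above the minimum at the reactant end of the path at B3LYP/def2-SVP//B3LYP-D3(BJ)/def2-SVP in the gas phase that comes to 55.9 kcal/mol. Alongside it comes a reaction energy in electronic energy between the minima at the two ends of the path at B3LYP/def2-SVP//B3LYP-D3(BJ)/def2-SVP in the gas phase that comes to 24.9 kcal/mol. At B3LYP-D3(BJ)/def2-SVP, in electronic energy, the D3(BJ) dispersion term moves the barrier, counted from the minimum at the reactant end of the path, by 0.8 kcal/mol, which counts as about the same.

The last level brings another functional and another basis set, still on the same geometries. Here the migration faces a barrier in electronic energy above the minimum at the reactant end of the path at ωB97M-V/def2-TZVP//B3LYP-D3(BJ)/def2-SVP in the gas phase that comes to 55.9 kcal/mol. The two ends of the step now have a reaction energy in electronic energy between the minima at the two ends of the path at ωB97M-V/def2-TZVP//B3LYP-D3(BJ)/def2-SVP in the gas phase that comes to 20.2 kcal/mol. In electronic energy in the gas phase, the change from B3LYP-D3(BJ)/def2-SVP to ωB97M-V/def2-TZVP//B3LYP-D3(BJ)/def2-SVP moves the barrier, counted from the minimum at the reactant end of the path, by 0.8 kcal/mol, which counts as about the same.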